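The groups on the reacting atoms can be read off the reaction as drawn: `C(C[C@H]1[C@]2([C@@H]([C@](C)(C(O)=O)CCC2)CCC1=C)C)[C@@H](C)C[CH:11]=[O:5].C1C[N:9]([C@H]([C:10]([OH:3])=O)C1)/[CH:6]=[CH:1]\C>>C[C@@H](C[C@H:11]([C@H:1](C)/[CH:6]=[N+:9]1/CCC[C@H]1[C:10]([O-:3])=O)[OH:5])CC[C@@H]1C(CC[C@H]2[C@]1(CCC[C@]2(C(O)=O)C)C)=C`. In the substrate, C11 is the aldehyde carbon: it is double-bonded to O5, carries one hydrogen and is joined to a methylene group of the side chain. In the propanal proline enamine, C1 bears a methyl group and is double-bonded to C6, and C6 is joined to the ring nitrogen N9. The ring carbon next to N9 carries the carboxylic acid group, whose carbon is C10 and whose oxygen O3 bears H3.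

The step is an addition of a proline enamine to an aldehyde.

Which bonds have to form and which have to break? Comparing the two sides, C11-C1 forms, O5-H3 forms and H3-O3 breaks. C6-C1 becomes single, N9-C6 rises to a double bond, and C11-O5 turns into a single bond. The product carries a formal positive charge on N9 and a formal negative charge on O3.

How long is the new carbon-carbon contact at the transition state? The optimised structure shows a C11-C1 distance of 1.99 Å at the saddle point, beside C11-C1 of length 1.57 Å at the end of the path.

Where does H3 stand between its two oxygens? H3-O3 in the transition structure, 1.05 Å, is shorter than O5-H3, 1.43 Å. Beside these stand H3-O3 measuring 0.98 Å at the path's start and O5-H3 measuring 1.00 Å at the end of the path.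

How far has each bond changed? Here, Wiberg bond orders are those of GFN2-xTB. The two forming bonds show C11-C1 with a bond order of 0.41 at the transition state and O5-H3 with a bond order of 0.19. The breaking bond has H3-O3 with a bond order of 0.65. In the enamine part the computed structure has C6-C1 with a bond order of 1.37 and N9-C6 with a bond order of 1.39. The aldehyde part shows C11-O5 with a bond order of 1.45, and the acid group shows O3-C10 with a bond order of 1.25.

How high is the step, and where does it stand overall? For the energies, barriers count from the isolated molecules, as gas-phase free energy (298 K, 1 atm, Grimme's treatment of low modes), save where noted. Both geometries and energies were taken from the neural network potential OrbMol v2. The step has a barrier that comes to 24.9 kcal/mol. Overall it comes with a 12.9 kcal/mol reaction energy between the isolated, relaxed molecules of the two sides. The barrier rests on a single initial conformer. The potential approximates ωB97M-V/def2-TZVPD. To match DFT on steps of this kind, the energy of the saddle point was lowered by three tenths of a kcal/mol.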